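The bonds to make in `[CH:1]#[N+:7][CH2-:6].CCOC(=O)C[C:2]#[CH:4]>>CCOC(=O)C[C:2]1=[CH:4][CH2:6][N:7]=[CH:1]1` are C1-C2 and C6-C4, and the drawing breaks none outright.

As drawn, from left to right, this step is a 1,3-dipolar cycloaddition of a nitrile ylide to an alkyne.

Two molecules stand on the left. The ylide `[CH:1]#[N+:7][CH2-:6]` is a chain of three heavy atoms, C1, N7 and C6, with a formal positive charge on N7 and a formal negative charge on C6. Its end carbon C1 carries one hydrogen, and its other end, C6, carries two. The alkyne `[CH:4]#[C:2]CC(=O)OCC` is also an ethyl ester. Its end carbon C4 carries one hydrogen, and the alkyne's inner carbon C2 carries a methylene group that leads to the ester group.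

One molecule stands on the right, `CCOC(=O)C[C:2]1=[CH:4][CH2:6][N:7]=[CH:1]1`, with a five-membered ring of four carbons and one nitrogen. The new bond C1-C2 joins the one-hydrogen end of the ylide to the alkyne carbon that bears the side chain. The new bond C6-C4 joins the two-hydrogen end of the ylide to the alkyne's end carbon. C2-C4 is a triple bond on the left and a double bond on the right. The carbon-nitrogen triple bond of the ylide appears on the right as a ring double bond. The product carries neither formal charge: N7 is a neutral ring nitrogen, and C6 is a ring methylene.

A reaction energy here is the product side's energy less the reactant side's, taken between the separate, relaxed molecules of the two sides; a single level serves throughout, B3LYP-D3(BJ)/def2-SVP in the gas phase, for geometries and harmonic frequencies too; in this class two molecules become one; each species counts as an ideal gas at 1 atm, 298.15 K.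

This step's reaction energy is -94.0 kcal/mol in electronic energy and -74.9 kcal/mol in free energy: a correction of +19.1 kcal/mol.

The entropy term alone comes to +14.3 kcal/mol: the product is one molecule where two moved and turned freely, and that motion is now vibration; beside the entropy term stands +4.8 kcal/mol of zero-point energy and thermal enthalpy.

Class aside, over 22,021 computed steps in which two molecules become one, none larger than 28 non-hydrogen atoms, the corrections have their median at +18.1 kcal/mol; +16.1 kcal/mol to +19.7 kcal/mol holds four in five; a step of an unknown class can go by this: add 18.1 kcal/mol to its electronic reaction energy, give or take 2.0 kcal/mol. That count is mostly of cycloadditions, though, and a whole class of any kind can lie outside its margin, often at about 15 kcal/mol.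

Among 296 counted steps of this class the median correction is +19.5 kcal/mol; +18.7 kcal/mol to +20.5 kcal/mol holds four in five; the step told here stands inside that range.

Knowing the class sharpens the estimate: add 19.5 kcal/mol to the electronic reaction energy of a further step to reach the one in free energy, margin 1.0 kcal/mol (how far that range reaches from its median); the margins told here describe the correction's spread, not the reaction energy's accuracy.

Worked on this step, the rule by the count of molecules gives -75.9 kcal/mol; computed: -74.9 kcal/mol; 1.0 kcal/mol apart, inside the count's margin of 2.0 kcal/mol.

By the class's rule the estimate is -94.0 kcal/mol plus 19.5 kcal/mol, or -74.5 kcal/mol: a gap of 0.4 kcal/mol to the computed -74.9 kcal/mol, inside that rule's margin of 1.0 kcal/mol; on this step the class's rule is the closer of the two.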